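`N#CC[CH2:4][c:8]1[n:5][o:6][c:1](=O)[o:9]1`

Bonds to make and break: C4-N5 forms, and C4-C8, N5-O6 and C1-O9 break, all in the same step. In that step C8-O9 rises to a double bond, and O6-C1 rises to a double bond. Whole reaction with labels, for reference: `N#CC[CH2:4][c:8]1[n:5][o:6][c:1](=O)[o:9]1>>N#CC[CH2:4][N:5]=[C:8]=[O:9].O=[C:1]=[O:6]`.

The starting material is `N#CCCc1noc(=O)o1`, labelled `N#CC[CH2:4][c:8]1[n:5][o:6][c:1](=O)[o:9]1`. It is a five-membered ring with one side chain. Going round the ring: C8, N5, O6, C1, O9, and back to C8. So the ring holds two carbons, one nitrogen and two oxygens, and its nitrogen and one of its oxygens are direct neighbours.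

Reading the atoms one at a time: C1 is the ring carbonyl carbon. It stands between O6 and O9 and carries an exocyclic oxygen that has no label. C8 stands between N5 and O9 and is the ring atom that carries the side chain. C4 is the methylene of that chain attached to the ring. It is bound to a second methylene, and that one carries the cyano group. C4 has two hydrogens, and none of the ring atoms has any.

Two molecules come out. The first is an isocyanate, `N#CCCN=C=O`, labelled `N#CC[CH2:4][N:5]=[C:8]=[O:9]`. Its chain runs from the cyano group through the second methylene to C4, and C4 now sits on N5. N5 is joined to C8, and C8 to O9, so three former ring atoms make up the isocyanate group at the end of the chain. The cyano group and the second methylene appear in the product with the same neighbours as in the starting material. The second molecule is carbon dioxide, `O=C=O`, labelled `O=[C:1]=[O:6]`: C1 with O6 and the unlabelled oxygen. The ring is gone.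

32 reactions that we have computed ourselves make up a card of this reaction's class: each, as drawn, a loss of carbon dioxide from a dioxazolone to an isocyanate (the Lossen type), each with a path that joins its two ends; all of them start from a 1,4,2-dioxazol-5-one whose group at position 3 is bound through a saturated carbon or is a 2-bromophenyl, 2-furyl, oxazol-2-yl or pyridin-3-yl group, and have 7 to 13 non-hydrogen atoms in all; this reaction, of which the same holds, is not among them. A barrier counts from the minimum at the reactant end of the path; all energies are electronic, at ωB97M-V/def2-TZVP//B3LYP-D3(BJ)/def2-SVP in the gas phase. Eight of ten barriers of the card lie between 41.5 kcal/mol and 43.8 kcal/mol; the median, 42.3 kcal/mol, is the estimate for this reaction. The card's test on itself: each member is left out in turn and given the median of the others; the mean absolute error is 1.2 kcal/mol, and 88% of the estimates lie within two kcal/mol. Computed for this reaction itself, the barrier is 41.1 kcal/mol. Against the card's middle eight tenths this barrier lies under the span's lower end. The estimate missed by 1.2 kcal/mol, too high; that is about as large as the card's mean error of 1.2 kcal/mol. At the saddle point, for C4-N5 eight of ten of the card's reactions have 2.16 Å to 2.29 Å; their median, the estimate, is 2.21 Å, and the calculation gives 2.21 Å, 0.00 Å from it; for C4-C8 eight of ten of the card's reactions have 1.53 Å to 1.62 Å; their median, the estimate, is 1.57 Å, and the calculation gives 1.56 Å, 0.01 Å from it; for N5-O6 eight of ten of the card's reactions have 1.92 Å to 1.96 Å; their median, the estimate, is 1.93 Å, and the calculation gives 1.91 Å, 0.02 Å from it; for C1-O9 eight of ten of the card's reactions have 2.15 Å to 2.25 Å; their median, the estimate, is 2.19 Å, and the calculation gives 2.29 Å, 0.10 Å from it. By how far its bonds have changed, this is a central transition state.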